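`[BH3-:1][NH3+:5].COC[C:6](c1ccccc1F)=[O:9]`

On the carbonyl carbon C6 of the ketone `COC[C:6](=[O:9])c1ccccc1F` sit a methoxymethyl group and a phenyl ring, and that ring bears a fluorine on the carbon next to the one joined to C6. The methoxy oxygen stands one methylene group away from C6, and the carbonyl oxygen O9 is joined to C6 alone. The other partner, `[BH3-:1][NH3+:5]`, is a boron joined to a nitrogen: B1 bears three hydrogens, H1 among them, and a formal negative charge, while N5 bears three hydrogens, H5 among them, and a formal positive charge. The whole change as drawn, with its labels, is `[BH3-:1][NH3+:5].COC[C:6](c1ccccc1F)=[O:9]>>[BH2:1][NH2:5].COC[C@H:6](c1ccccc1F)[OH:9]`. The step drawn here, read from left to right, is a transfer of two hydrogens from an amine borane to a carbonyl group.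

Read the labels across the arrow. H1 starts on B1 and ends on C6. H5 starts on N5 and ends on O9. Two bonds form, H1-C6 and H5-O9, and two break, B1-H1 and H5-N5. C6-O9 drops to a single bond. The bond B1-N5 is drawn as a single bond on both sides of the arrow. The ketone partner leaves as the alcohol `COC[C@@H:6]([OH:9])c1ccccc1F`, in which O9 is a hydroxyl oxygen. C6 there has four different neighbours: the methylene carbon, the ring carbon, the former H1 and O9. It is drawn with one defined configuration. The boron partner leaves as `[BH2:1][NH2:5]`, with two hydrogens on B1, two hydrogens on N5 and formal charges on neither atom. The methoxy group, the phenyl ring and its fluorine pass through the arrow as they came in, and none of their bonds stands among those that change. The whole event is confined to six atoms: B1, H1, N5, H5, C6 and O9.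

Energies are electronic, at B3LYP-D3(BJ)/def2-SVP in the gas phase, counted from the complex of the two partners; how far a bond has come means the share made of its change in Wiberg bond order between the path's two ends. The barrier comes to 10.8 kcal/mol, the reaction energy to -15.3 kcal/mol. The saddle point has H5-O9 at 1.35 Å (bond order 0.31), H1-C6 at 1.39 Å (bond order 0.42), H5-N5 at 1.16 Å (bond order 0.59) and B1-H1 at 1.38 Å (bond order 0.50). The 148 steps of its class, computed alike, have a median of 38% for how far the four forming and breaking bonds have come at the saddle point, and eight of ten lie between 34% and 40%; here it is 40% on the mean: this step lies at the upper edge of that span, within a point of its end. Halved at the median of their reaction energies, -16.1 kcal/mol, these steps show a median of 37% at the saddle points of the more downhill half and of 39% in the other half: in this class the bonds have come less far at the saddle points of the more downhill steps; this step is of the less downhill half. Three classes computed alike, in the order of their median reaction energies, each with that median and with the median of how far the bonds have come at its saddle points: a loss of carbon dioxide from a dioxazolone to an isocyanate (the Lossen type), 206 steps: -46.1 kcal/mol, 45%; this step's class, 148 steps: -16.1 kcal/mol, 38%; a ring opening of an aziridine to an azomethine ylide, 51 steps: -1.2 kcal/mol, 58%. In this step's class the bonds have come within 4 points of the class's median in eight of ten or more of the steps: so much to allow for on a next step of the class; less far the more downhill that next step is. At the more reliable ωB97M-V/def2-TZVP the median reaction energy for the ring opening of an aziridine to an azomethine ylide would be about +7 kcal/mol in place of -1.2 kcal/mol, so over half of the steps counted for it are uphill, not downhill.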